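`Cl[C:3](=[CH2:7])[CH:8]=[O:9].C1C[CH:4]=[CH:6]1>>Cl[C:3]1=[CH:8][O:9][C@@H:4]2CC[C@@H:6]2[CH2:7]1`

`CC[C:3](=[CH2:7])[CH:8]=[O:9].C1C[CH:4]=[CH:6]1>>CC[C:3]1=[CH:8][O:9][C@@H:4]2CC[C@@H:6]2[CH2:7]1`

Each of the two reactions drawn here, read from left to right, is a hetero-Diels-Alder reaction of a heterodiene with an alkene.

One group is swapped between the two drawings: the chloro member carries a chlorine atom on C3 where the ethyl member carries an ethyl group, and every other atom is drawn alike. In both members the heterodiene is an unsaturated aldehyde. Its chain of four atoms runs from the methylene end C7 through C3 and the aldehyde carbon C8 to the oxygen O9, with a double bond C7-C3 and another C8-O9. The alkene partner in both is cyclobutene, a four-membered ring whose double bond joins C4 and C6. Two new bonds form: C7-C6 closes at one end of the chain and O9-C4 at the other. No bond breaks outright. C7-C3, C8-O9 and C6-C4 each drop to a single bond, and C3-C8 rises to a double bond. The changed group sits on C3, an inner atom of the chain. C3 makes no new bond of its own and stands next to C7, which does. Each product is a six-membered ring holding O9, with a double bond C3-C8, fused at C4 and C6 to the four-membered ring, which is now saturated. The chlorine atom or the ethyl group stays on C3.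

At 1.0 kcal/mol or less a gap counts as too close to call; the energies in both media rest on the geometries optimised in the gas phase; the numbers compared are electronic energies at B3LYP-D3(BJ)/def2-SVP; both members' barriers are counted from the separated molecules.

The barriers in the gas phase are 11.9 kcal/mol for the chloro member and 16.7 kcal/mol for the ethyl member: the chloro member has the lower barrier, by 4.8 kcal/mol.

In a conductor-like polarizable continuum model of toluene, the chloro member has a barrier of 11.8 kcal/mol and the ethyl member one of 17.0 kcal/mol: the two lie 5.2 kcal/mol apart, and the chloro member has the lower barrier.

With the change of medium the chloro member's barrier moves by -0.1 kcal/mol and the ethyl member's by +0.3 kcal/mol; with its sign, as the ethyl member's barrier less the chloro member's, the gap reads +4.8 kcal/mol and then +5.2 kcal/mol: a move of 0.4 kcal/mol.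

Among 110 counted pairs that 138 reactions of the class form, 0.5 kcal/mol is the median size of a barrier's move and 0.2 kcal/mol that of a gap's; eight of ten gaps move by 0.6 kcal/mol or less; counted over the 65 pairs whose gap is called in the gas phase: the same order in the conductor-like model of toluene in 63, the other order in none, too close to call in 2; this pair is one of those counted.

Turning to a further pair of the class, take the gap in the gas phase as the estimate of the gap in the conductor-like model of toluene, usually to within 0.6 kcal/mol; a single barrier is another matter: its median move, 0.5 kcal/mol, is at least twice the gap's, 0.2 kcal/mol; what is counted is what the change of medium does to a pair's gap, not the error of the continuum model.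

The gap of this pair moves by 0.4 kcal/mol, which lies within the 0.6 kcal/mol that covers eight cases of ten; the chloro member has the lower barrier in the gas phase and in the conductor-like model of toluene alike: the order holds.

How often such an estimate holds was counted on some computed cases of the class; for further cases it may hold less often.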